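Let us put the two reactants side by side on the board, `C[C-:3]=[N+:2]=[CH:4][NH:8][CH3:6]` for the hydrogen member and `C[C-:3]=[N+:2]=[CH:4][N:8](O)[CH3:6]` for the hydroxy member. In both, C3 carries the formal negative charge and a methyl group, N2 carries the formal positive charge, C4 bears one hydrogen, and N8 holds the methyl carbon C6. The single thing we change sits on N8: a hydrogen in one case, a hydroxy group in the other. N8 is itself an atom that gives up a bond.

What has to happen is plain from the drawings. C6-N8 breaks and C6-C3 forms, so the methyl group ends up on C3. In the products, `[H]/[N:8]=[CH:4]/[N:2]=[C:3](C)[CH3:6]` and `C[C:3](=[N:2]/[CH:4]=[N:8]/O)[CH3:6]`, C3 bears two methyl groups, N2-C4 has dropped to a single bond and N8 is doubly bonded to C4. At the saddle point the reacting atoms form a ring of five atoms.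

Now, what would one say from the structures alone? The forecaster reasoned that the hydroxy group pulls electron density from the nitrogen that the methyl group leaves, and that this should make the departure easier. It reasoned further that the oxygen lone pair could conjugate with the new carbon-nitrogen double bond of the product, and that the transition state should share in that stabilisation. The forecaster argued as well that the hydroxy-bearing nitrogen would be the weaker donor in the reactant, so that this reactant should be less stabilised. The forecaster therefore expected the hydroxy member to have the lower barrier. It expected the margin to be limited, since it thought the substituent acts mainly through polarisation.

Before any energy goes on the board, our convention: what follows is electronic energy at B3LYP-D3/TZVP in the gas phase wherever nothing else is named, with each barrier counted from the reactant as the data set optimised it on its own. The energies are the RGD1 data set's own, at B3LYP-D3/TZVP; the set assigned each saddle point to its reaction with a trained classifier and reports no path followed from any of them at a DFT level; bond orders and charges are ours, at B3LYP-D3(BJ)/def2-SVP on the data set's geometries.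

On which member comes out below: the blind forecast that the hydroxy member would have the lower barrier holds: the barrier in electronic energy at B3LYP-D3/TZVP in the gas phase (above the reactant as the data set optimised it on its own) for the hydrogen member, 51.0 kcal/mol, is higher than that for the hydroxy member, 45.9 kcal/mol. We write the difference next to the two structures: the barrier in electronic energy at B3LYP-D3/TZVP in the gas phase (above the reactant as the data set optimised it on its own) of the hydroxy member lies 5.1 kcal/mol below that of the hydrogen member. As for the size of that gap, the blind forecast of 2.5 kcal/mol for the gap by which the hydroxy member would lie below the other, both barriers taken in electronic energy at B3LYP-D3/TZVP in the gas phase (above the reactant as the data set optimised it on its own), came out 2.6 kcal/mol too small.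

Next we look at the two saddle points themselves. A word on terms: by bond order is meant the Wiberg bond order in the IAO basis, at B3LYP-D3(BJ)/def2-SVP on the data set's geometries. For C6-N8 and C6-C3 we set the members next to each other, and the two members are about the same in the mean share of their change in bond order that the two forming and breaking bonds have made, the share of its change in bond order that C6-C3 has made, the share of its change in bond order that C6-N8 has made and the synchronicity, all at the transition state. On where the saddle point lies between the two sides, the transition state is central in both members.

That leaves the product side, where the hydroxy group sits on the doubly bonded N8: the reaction energy in electronic energy at B3LYP-D3/TZVP in the gas phase (between the molecules of the two sides, each as the data set optimised it on its own) for the hydrogen member, -40.4 kcal/mol, is higher than that for the hydroxy member, -45.8 kcal/mol.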